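`[BH3-:6][NH3+:4].CC(C)[CH:7]=[O:1]`

Bonds to make: H4-O1 and H6-C7; bonds to break: H4-N4 and B6-H6, all four in the same step, so H6 leaves B6 for C7 and H4 leaves N4 for O1. In the same step C7-O1 drops to a single bond.

The first reactant is ammonia borane, `[BH3-:6][NH3+:4]`. Boron and nitrogen are joined by B6-N4. B6 carries three hydrogens, H6 among them, and the formal negative charge. N4 carries three hydrogens, H4 among them, and the formal positive charge. Apart from each other, these two atoms have only hydrogens as neighbours.

The second reactant is isobutyraldehyde, `CC(C)[CH:7]=[O:1]`. C7 is the aldehyde carbon: it has its double bond to O1, one hydrogen of its own and an isopropyl group. That group is attached through its central carbon, which holds two methyl groups and one hydrogen. O1 has no neighbour besides C7. The isopropyl group carries no labels, and none of its bonds is on my list of changes.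

Now the products. Boron and nitrogen stay in one molecule, aminoborane, `[BH2:6][NH2:4]`. B6 keeps two hydrogens, N4 keeps two, and the formal charges are gone. B6-N4 is drawn as a single bond here, just as in the reactant.

The other product is isobutanol, `CC(C)[CH2:7][OH:1]`. C7 now holds two hydrogens, its original one and the former H6, and the isopropyl group is still attached to it. O1 carries the former H4 and is now a hydroxyl group on C7.

As drawn, this reaction is a transfer of two hydrogens from an amine borane to a carbonyl group; a card of that class is counted over 43 such reactions that we have computed ourselves, each with a path that joins its two ends; all of them pair ammonia borane or an amine borane with an aliphatic aldehyde. At ωB97M-V/def2-TZVP//B3LYP-D3(BJ)/def2-SVP in the gas phase, all energies are electronic; a barrier counts from the separated molecules. The card's median barrier is 2.9 kcal/mol, and eight of ten of its barriers lie between 0.8 kcal/mol and 5.4 kcal/mol. How far such an estimate carries, the members show: left out in turn and given the median of the others, they are missed by 1.8 kcal/mol on the mean; for 65% of them the estimate lies within two kcal/mol. For this reaction the estimate, the median of the other members, is 2.9 kcal/mol. The calculation gives a barrier of 3.6 kcal/mol. Against the card's middle eight tenths this barrier lies inside the span. The estimate missed by 0.7 kcal/mol, too low; that is smaller than the card's mean error of 1.8 kcal/mol. At the saddle point, H4-O1 measures 1.33 Å to 1.41 Å in eight of ten of the card's reactions, 1.38 Å by the card's estimate and 1.34 Å in the calculation; H6-C7 measures 1.36 Å to 1.42 Å in eight of ten of the card's reactions, 1.39 Å by the card's estimate and 1.41 Å in the calculation; H4-N4 measures 1.13 Å to 1.16 Å in eight of ten of the card's reactions, 1.14 Å by the card's estimate and 1.16 Å in the calculation; B6-H6 measures 1.35 Å to 1.38 Å in eight of ten of the card's reactions, 1.37 Å by the card's estimate and 1.36 Å in the calculation. The saddle point is early, judged by how far the bond changes have come.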